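As drawn, the reaction is `C/[N+:7]([CH2-:1])=[CH:9]/C.C[Se][CH:3]=[CH2:4]>>C[Se][C@@H:3]1[C@@H:9](C)[N:7](C)[CH2:1][CH2:4]1`. In `C/[N+:7]([CH2-:1])=[CH:9]/C`, N7 carries a methyl group and a formal positive charge. Its neighbour C1 is a methylene end with a formal negative charge, and its other neighbour C9, joined to N7 by a double bond, carries a methyl group and one hydrogen. In `C[Se][CH:3]=[CH2:4]`, the double bond runs from C3, which carries the methylseleno group, to C4, a methylene end.

The step drawn here, read from left to right, is a 1,3-dipolar cycloaddition of an azomethine ylide to an alkene.

The drawn product is a saturated ring of five atoms, one of them nitrogen, with a methyl group on that nitrogen. Two bonds form. C9-C3 forms between the carbon with the methyl group and the carbon with the methylseleno group, and C1-C4 forms between the two methylene ends. C9-N7 drops to a single bond, and C3-C4 drops to a single bond. The methyl group on C9 and the methylseleno group on C3 end up on neighbouring ring atoms. The path taken here is the endo one, with the methylseleno group as the reference group, and at the transition state the reacting atoms form a ring of five atoms.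

Open from the drawing alone are the place of the transition state, its height and the energy between the two ends of the path. Two conventions go with all that comes next. The level is B3LYP-D3(BJ)/def2-SVP in the gas phase and the energies are given in electronic energy, unless something else is named; a barrier is counted from the complex of the two partners. By bond order is meant the Wiberg bond order in the IAO basis, by charge the IAO charge.

Where along the path does the transition state lie? The transition state lies at 25% of the stretch of the path in which the bonds change.

Is this transition state early or late by its bond orders? Early or late is judged here by the bond orders: on average the two forming bonds have come 19% of their way at the transition state (early under 40%, late over 60%), which makes it early; the place on the way, in per cent of the stretch, is a second measure.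

How high does the transition state stand above the complex of the two partners? The calculation gives a barrier in electronic energy above the complex of the two partners at B3LYP-D3(BJ)/def2-SVP in the gas phase that comes to 1.5 kcal/mol. Beside it stands a barrier in electronic energy above the complex of the two partners at ωB97M-V/def2-TZVP//B3LYP-D3(BJ)/def2-SVP in the gas phase that comes to 2.7 kcal/mol.

The path runs in two stages through a single transition state, with no minimum between them.

What lengths do C9-C3 and C1-C4 have near the middle of the stretch? The point at 52% of the stretch of the path in which the bonds change has an electronic energy at B3LYP-D3(BJ)/def2-SVP in the gas phase of 4.2 kcal/mol below the complex of the two partners, with 2.27 Å for C9-C3 (bond order 0.49), 2.13 Å for C1-C4 (0.59).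

Then C9-C3 and C1-C4 are read once more.

The point at 98% of that stretch has an energy of -45.1 kcal/mol, with 1.76 Å for C9-C3 (bond order 0.89), 1.62 Å for C1-C4 (0.95). The point at 98% of that stretch is not the path's end: its energy stands 11.6 kcal/mol above the minimum at the product end of the path. The step has a reaction energy in electronic energy between the minima at the two ends of the path at B3LYP-D3(BJ)/def2-SVP in the gas phase that comes to -56.7 kcal/mol.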